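`[H]/[N:5]=[C:6](\N)N[NH:4][CH:9]=O`

The question is which bonds change in this step, where its barrier stands among those of its class, and what a next step of that class needs as an allowance. As drawn, a formyl group sits on N4, and C6 carries an amino group beside its double bond to N5, which bears one hydrogen: `[H]/[N:5]=[C:6](\N)N[NH:4][CH:9]=O>>N[C:6]1([NH:5][CH:9]=O)N[NH:4]1`. Steps of two public data sets, computed anew, with the same pattern of forming, breaking and order-changing bonds between the same elements make up its class. The reactant is an open chain. Along that chain stand N5, C6, an unlabelled nitrogen with one hydrogen, N4 and C9, so the two ends of the chain are the imine nitrogen and the formyl carbon. C6 has three nitrogen neighbours: N5, the amino group and the unlabelled nitrogen. N4 carries one hydrogen and is bonded to the unlabelled nitrogen and to C9. C9 carries one hydrogen and the carbonyl oxygen. Two bonds form and one breaks: N4-C6 forms, C9-N5 forms, and N4-C9 breaks. C6-N5 drops to a single bond. The formyl group thereby passes from N4 to N5, with its hydrogen and oxygen still on C9. At the saddle point the reacting atoms N4, C6, N5 and C9 form a ring of four atoms. New in the product is a three-membered ring of C6, N4 and the unlabelled nitrogen. C6 now bears four nitrogens, two of them in that ring, and N5 bears the formyl group and one hydrogen. On geometries from B3LYP-D3(BJ)/def2-SVP throughout: electronic energies in the gas phase, with barriers from the minimum at the reactant end of the path. From M06-2X/def2-TZVP to ωB97M-V/def2-TZVP this step's barrier goes from 65.5 kcal/mol to 63.6 kcal/mol: by -1.9 kcal/mol. Eight of ten of the 101 steps of its class computed alike show a move between -1.9 kcal/mol and +0.4 kcal/mol, with a median of -0.8 kcal/mol: this step lies at the lower edge of that span. In eight of ten or more of these steps the class's median, added to the barrier at M06-2X/def2-TZVP, gave the barrier at ωB97M-V/def2-TZVP to within 1.2 kcal/mol: on a next step of the class computed alike allow for that much. This step's own sum, 64.7 kcal/mol, misses its barrier at ωB97M-V/def2-TZVP by 1.1 kcal/mol: within the allowance; with nothing added the two barriers lie 1.9 kcal/mol apart; this step is itself among the 101 steps counted.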